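Start with what the drawing shows. The reactant `O[c:8]1o[o:6][c:1](=[O:3])[cH:5]1` is a five-membered ring. Going round it: C8 carries a hydroxyl group and a ring oxygen, that oxygen is joined to O6, O6 is joined to C1, C1 carries the carbonyl oxygen O3, and the methine carbon C5 links C1 back to C8. The product `O[C:8]1([CH:5]=[C:1]=[O:3])O[O:6]1` keeps the hydroxyl group on C8 and the oxygen-oxygen link, but now both peroxide oxygens sit on C8 in a three-membered ring, and C5, C1 and O3 hang off C8 as a ketene chain. To get there, C1-O6 breaks and C8-O6 forms. The one oxygen, O6, moves from one carbon to the other, and at the transition state the reacting atoms make up a ring of four atoms.

What would one expect from the drawings alone? The forecaster reasoned that the reactant gives up the delocalisation of its ring and that the product is costly on two counts, the small peroxide ring and the cumulated ketene. It reasoned that such a step should be a steep climb, and it expected the saddle point to be late for that reason, with a high barrier. The forecaster judged the ester-type bond at C1 to be the easier one to stretch, so O6 should let go of C1 and only then come within reach of C8. The forecaster argued that breaking and making are tied to the same moving oxygen, so the path should run in a single stage with no resting place between.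

Now to the computed path. A word on conventions: unless something else is named, an energy here is an electronic energy at B3LYP-D3(BJ)/def2-SVP in the gas phase, and a barrier is counted from the minimum at the reactant end of the path. Also, the bond orders are of Wiberg's kind, in the IAO basis.

The place to look is O6 and its two carbon neighbours, somewhere in the middle of the stretch: at 49% of the stretch of the path in which the bonds change the electronic energy at B3LYP-D3(BJ)/def2-SVP in the gas phase is 51.3 kcal/mol above the minimum at the reactant end of the path, with C8-O6 at 2.01 Å (bond order 0.11), C1-O6 at 2.12 Å (0.32). From here the thing to watch is the distance from O6 to C8 and what remains of its tie to C1.

As for the top of the path, the transition state lies at 64% of the stretch of the path in which the bonds change. The climb to it comes out as a 55.6 kcal/mol barrier in electronic energy above the minimum at the reactant end of the path at B3LYP-D3(BJ)/def2-SVP in the gas phase. Single points on the same geometries give a 55.3 kcal/mol barrier in electronic energy above the minimum at the reactant end of the path at ωB97M-V/def2-TZVP//B3LYP-D3(BJ)/def2-SVP in the gas phase. On the height, the blind forecast of 42.0 kcal/mol for the barrier in electronic energy above the minimum at the reactant end of the path at B3LYP-D3(BJ)/def2-SVP in the gas phase was 13.6 kcal/mol too low.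

Where the saddle point sits among the bond changes is the next question: the blind forecast that the transition state would be late does not hold: judged by how far the bond changes have come, the transition state is central.

Turning to the sequence of the two bonds at O6: the forecast that C1-O6 would change before C8-O6 along the path holds: along the path C8-O6 lags behind C1-O6.

Beyond the top, look at the small ring on C8 close to the product end: at 98% of the stretch of the path in which the bonds change the electronic energy at B3LYP-D3(BJ)/def2-SVP in the gas phase is 40.2 kcal/mol above the minimum at the reactant end of the path, with C8-O6 at 1.46 Å (bond order 0.81), C1-O6 at 2.46 Å (0.04).

The blind forecast that the path would run in one stage holds: the path runs in one stage.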